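How far along its path does the saddle point of the step below lie, and where does that place the step among the others of its class?

As drawn in `N#Cc1ccc([C:11]2=[CH:1][CH2:3][CH:9]=[CH:4][CH2:5]2)cc1>>N#Cc1ccc(-[c:11]2[cH:1][cH:3][cH:9][cH:4][cH:5]2)cc1.[H][H]`, the one substituent on the carbon ring of the reactant is a phenyl ring bearing a cyano group para to the link, and it sits on C11. C11 belongs to the double bond C1-C11 and is bonded directly to C5, one of the two carbons that give up a hydrogen. The other such carbon, C3, stands across the ring from C5. Counted around the ring, the atoms run C11, C1, C3, C9, C4, C5 and back to C11. C5 therefore lies one bond from the carbon bearing the cyanophenyl group, and C3 lies two bonds from it by way of C1. C3 and C5 are both methylene carbons as drawn, and H3 and H5 are one hydrogen from each. C1, C9 and C4 each carry one hydrogen on both sides of the reaction, and C11 carries none. Neither side bears a formal charge.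

The step drawn here, read from left to right, is a loss of dihydrogen from a cyclohexa-1,4-diene to an arene.

One bond forms and two bonds break in this step: H3-C3 and C5-H5 break, and H3-H5 forms, so the two hydrogens leave the ring as one molecule of dihydrogen. C3 and C5 each keep their remaining hydrogen. The ring bonds C3-C1, C3-C9, C11-C5 and C5-C4, single as drawn in the reactant, gain double-bond character. C1-C11 and C4-C9, double as drawn there, become ring bonds of the arene. The carbon ring of the reactant has six members, and all six stay in the benzene ring of the product, `N#Cc1ccc(-c2ccccc2)cc1`, which is joined to the cyanophenyl ring. The cyano group and the link between the two rings are drawn alike on both sides of the reaction, and the bonds of the phenyl ring stay as they are drawn.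

Energies are electronic, at B3LYP-D3(BJ)/def2-SVP in the gas phase, counted from the minimum at the reactant end of the path; how far a bond has come means the share made of its change in Wiberg bond order between the path's two ends. The barrier comes to 46.2 kcal/mol, the reaction energy to -2.6 kcal/mol. At the saddle point H3-H5 measures 1.03 Å (bond order 0.43), H3-C3 measures 1.51 Å (bond order 0.45) and C5-H5 measures 1.50 Å (bond order 0.46). 48%: so far, on the mean, the three forming and breaking bonds have come at the saddle point; over 45 steps of the class, computed alike, the median is 47%, and the middle eight tenths run from 46% to 48%: this step lies at the upper edge of that span, within a point of its end. Up to a reaction energy of -3.4 kcal/mol, their median, these steps make up the more downhill half, with saddle points at a median of 46%; the other half at 48%: in this class the bonds have come less far at the saddle points of the more downhill steps; this step is of the less downhill half. Beside two other classes computed alike, from the most downhill on, each with its median reaction energy and the median of how far the bonds have come at its saddle points: a 1,3-dipolar cycloaddition of an azomethine imine to an alkene, 120 steps: -37.5 kcal/mol, 31%; a 1,3-dipolar cycloaddition of a sulfine (a thiocarbonyl oxide) to an alkene, 299 steps: -30.6 kcal/mol, 37%; this step's class, 45 steps: -3.4 kcal/mol, 47%. In this step's class the bonds have come within one point of the class's median in eight of ten or more of the steps: so much to allow for on a next step of the class; less far the more downhill that next step is. At the more reliable ωB97M-V/def2-TZVP the median reaction energy for the 1,3-dipolar cycloaddition of a sulfine to an alkene would be about -27 kcal/mol in place of -30.6 kcal/mol.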